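How far does the barrier of this step shift between two kinds of calculation, and what do I allow for on the next one?

Start with the drawing, where the groups on the reacting atoms can be read straight off: `CC(=O)[N-:4][N+:1](C)=[CH2:8].C/[CH:2]=[CH:6]/C#N>>CC(=O)[N:4]1[N:1](C)[CH2:8][C@@H:2](C)[C@@H:6]1C#N`. The step drawn here, read from left to right, is a 1,3-dipolar cycloaddition of an azomethine imine to an alkene.

The dipole, `[CH2:8]=[N+:1](C)[N-:4]C(C)=O`, is a chain of three atoms. Its end N4 carries the negative formal charge and an acetyl group. The middle atom, N1, carries the positive formal charge and a methyl group. The other end, C8, is a methylene carbon joined to N1 by a double bond. The alkene, `C/[CH:2]=[CH:6]/C#N`, has a methyl group on C2 and a cyano group on C6, drawn trans across the C2-C6 double bond.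

Two bonds form: C8-C2 joins the methylene end to the methyl-bearing carbon, and N4-C6 joins the acetyl-bearing nitrogen to the cyano-bearing carbon. C8-N1 drops to a single bond, and C2-C6 drops to a single bond. The product, `CC(=O)[N:4]1[C@@H:6](C#N)[C@H:2](C)[CH2:8][N:1]1C`, has a new five-membered ring of N4, N1, C8, C2 and C6; it carries no formal charges, and C2 and C6 are now stereocentres.

Counted from the separated molecules: electronic energies, gas phase, geometries from B3LYP-D3(BJ)/def2-SVP throughout. The path computed for this step runs through the exo saddle point. From B3LYP/def2-SVP to B3LYP-D3(BJ)/def2-SVP this step's barrier goes from 16.0 kcal/mol to 6.0 kcal/mol: by -10.0 kcal/mol. The class's own record, 97 steps computed alike: a median move of -9.5 kcal/mol, eight of ten from -10.3 kcal/mol to -8.2 kcal/mol: this step lies inside that span. For a next step of this class computed alike: add the class's median to the barrier at B3LYP/def2-SVP and allow for 1.3 kcal/mol: in eight of ten or more of these steps the sum lay that near the barrier at B3LYP-D3(BJ)/def2-SVP. If nothing is added, this step's barrier at B3LYP/def2-SVP is 10.0 kcal/mol off the one at B3LYP-D3(BJ)/def2-SVP; once the median is added the distance is 0.5 kcal/mol (the sum: 6.5 kcal/mol): within the allowance. The 97 steps counted include this step.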